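The reactant `C[c:7]1o[c:6](O)[cH:8][c:4]1N` is a furan ring of five atoms: the ring oxygen is flanked by C7, which bears a methyl group, and by C6, which bears a hydroxyl group. C8 carries the ring hydrogen and stands between C6 and C4, and C4 carries the amino group and is joined to C7. In the product `C[C@@:7]12O[C@:6]1(O)[CH:8]=[C:4]2N` the same atoms are connected differently. C6 and C7, which in the reactant are linked only through the oxygen on one side and through C8 and C4 on the other, are now bonded directly. One bond forms as drawn, C6-C7, and nothing breaks. The new bond divides the old ring in two: the oxygen, C6 and C7 make a ring of three atoms, an epoxide, and C6, C8, C4 and C7 make a ring of four atoms, fused along the new bond. The drawings also move the double bonds. C6-C8 drops to a single bond, C7-C4 drops to a single bond, and C4-C8 rises to a double bond. At the transition state the reacting atoms C6 and C7 form a ring of three atoms with the bridging oxygen.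

How high is the barrier of such a ring contraction, and what can be said about it before the case itself is treated? An energy needs a convention: unless something else is named, an energy here is an electronic energy at ωB97M-V/def2-TZVP on geometries from B3LYP-D3(BJ)/def2-SVP in the gas phase, and a barrier is counted from the minimum at the reactant end of the path. A number can be borrowed from related reactions, provided it is clear what relates them.

What makes these reactions one class: C6-C7 forms, and C6-C8 and C4-C8 and C7-C4 change their bond order; one reactant molecule; the RGD1 data set, computed anew at B3LYP-D3(BJ)/def2-SVP. Nothing else is shared by rule. The numbers of the class are counted over the 39 reactions of this class from the RGD1 data set that we have computed anew, each with a path of our own that joins its two ends.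

Over that set the calculations give a median barrier of the class of 86.2 kcal/mol in electronic energy above the minimum at the reactant end of the path. The spread around this anchor is marked at one end by a 10th-percentile barrier of the class of 75.5 kcal/mol and at the other end by a 90th-percentile barrier of the class of 91.3 kcal/mol. The same set has a median reaction energy of the class of 57.2 kcal/mol in electronic energy. These values describe a distribution; the median is not this reaction's barrier.

What does the card say for the present furan? Here the class card's estimate of 86.3 kcal/mol for the barrier in electronic energy above the minimum at the reactant end of the path at ωB97M-V/def2-TZVP//B3LYP-D3(BJ)/def2-SVP in the gas phase, made without this reaction, came out 8.4 kcal/mol too high. How reliable is this way of estimating over the set as a whole? The test gives a mean absolute error of 5.7 kcal/mol for the card's own estimate of the barrier in electronic energy (the median of the other members), each member left out in turn.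

Now the reaction itself. Its own path has a barrier of 77.9 kcal/mol in electronic energy above the minimum at the reactant end of the path at ωB97M-V/def2-TZVP//B3LYP-D3(BJ)/def2-SVP in the gas phase. Across the step the bicyclic product stands at a reaction energy of 55.5 kcal/mol in electronic energy between the minima at the two ends of the path at ωB97M-V/def2-TZVP//B3LYP-D3(BJ)/def2-SVP in the gas phase. As for the place of the summit along the path, the saddle point is early.

What remains is the geometry of the forming bond. How far apart are C6 and C7 at the top of the barrier? The related transition states show a median C6-C7 length of 1.86 Å at the transition states of the class, with a 10th-percentile C6-C7 length of 1.82 Å. For this reaction, the class card's estimate of 1.86 Å for C6-C7 at the transition state, made without this reaction, came out exactly right. The optimised saddle point has C6-C7 at 1.86 Å at the transition state.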